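`Clc1ccccc1[N:5]=[C:8]=[N:2]c1ccccc1Cl.[O:1]=[CH:7][OH:3]`

Two aryl groups flank the reacting centre of the left-hand molecule, one on N5 and one on N2, and each is a phenyl ring with chlorine on the ring carbon next to the one bonded to nitrogen: `Clc1ccccc1[N:5]=[C:8]=[N:2]c1ccccc1Cl.[O:1]=[CH:7][OH:3]>>Clc1ccccc1[NH:5]/[C:8](=[N:2]/c1ccccc1Cl)[O:1][CH:7]=[O:3]`. The step drawn here, read from left to right, is an addition of a carboxylic acid to a carbodiimide over a ring of six, giving the O-acylisourea. The central carbon C8 carries no hydrogen and no substituent of its own: its only neighbours are N5 and N2, each joined to it by a double bond as drawn. The acid is formic acid, whose carbon C7 bears one hydrogen, a double bond to O1 and a single bond to O3, and O3 carries H3. Among the bonds drawn as made or lost, two form and one breaks. H3 passes from O3 to N5: O3-H3 breaks and N5-H3 forms. The carbonyl oxygen O1, and not O3, is the atom that binds the central carbon: C8-O1 forms. Within the acid, O1-C7 drops to a single bond and C7-O3 rises to a double bond. N5-C8 drops to a single bond. In the product, N5 bears the former H3, its aryl group and C8; C8 bears N5, N2 and O1; O1 links C8 to C7; and C7 bears its hydrogen and a double bond to O3, which now carries no hydrogen. Both barriers are electronic energies in the gas phase, counted from the separated molecules, on geometries from B3LYP-D3(BJ)/def2-SVP. This step's barrier is 4.3 kcal/mol at B3LYP-D3(BJ)/def2-SVP and 10.3 kcal/mol at B3LYP-D3(BJ)/def2-TZVP: it moves by +6.0 kcal/mol. Computed alike, 53 steps of its class show a median move of +5.5 kcal/mol; eight of ten moves range from +5.0 kcal/mol to +6.2 kcal/mol: this step lies inside that span. In eight of ten or more of these steps the class's median, added to the barrier at B3LYP-D3(BJ)/def2-SVP, gave the barrier at B3LYP-D3(BJ)/def2-TZVP to within 0.7 kcal/mol: on a next step of the class computed alike allow for that much. By themselves this step's two barriers differ by 6.0 kcal/mol; the median puts the sum at 9.8 kcal/mol, a distance of 0.5 kcal/mol: within the allowance. This step belongs to the 53 steps counted.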